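The bonds to make and to break are read from the labelled reaction: `C/[C:3]([CH-:2][N+:7]#[C:5]c1cc(F)cc(F)c1)=[N:9]\C1CC1>>C[c:3]1[cH:2][n:7][c:5](-c2cc(F)cc(F)c2)[n:9]1C1CC1`. As drawn, from left to right, this step is a ring closure of a C-imidoyl nitrile ylide to an imidazole. The one bond to make is C5-N9, and no bond has to break outright; everything else is a change of bond order along the chain. The reactant is an open chain of five atoms, with N9, C3, C2, N7 and C5 in a row. N9 is an imine nitrogen, double-bonded to C3, and it carries a cyclopropyl group. C3 carries a methyl group and is joined to C2 by a single bond. C2 bears one hydrogen and the formal negative charge. N7, bonded to C2, bears the formal positive charge and has a triple bond to C5. C5 stands at the end of the chain and carries a phenyl ring with two fluorine atoms, meta to each other. The new bond joins the two ends of the chain, N9 and C5. In the same step, taking one Kekulé drawing of the product, C3-N9 drops to a single bond, C2-C3 rises to a double bond, and C5-N7 goes from a triple bond to a double bond. The product is a neutral imidazole, a five-membered ring with two nitrogens. The two formal charges are gone, C5 now bears two nitrogens beside its aryl ring, and N9 now has three single bonds.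

The class here is one where one molecule passes through the saddle point; the barriers stand above the reactant at its lowest located minimum, and B3LYP-D3(BJ)/def2-SVP supplied energies, geometries and harmonic frequencies, for an ideal gas at 298.15 K and 1 atm. Zero-point energy, thermal enthalpy and entropy all change on the way up; the first two changes, and minus the temperature times the third, make the electronic barrier a free energy of activation. This step's barrier goes from 2.1 kcal/mol in electronic energy to 3.2 kcal/mol in free energy: by +1.1 kcal/mol. +1.7 kcal/mol is the entropy term by itself: translation and nearly all rotation of the single molecule carry through to the saddle point unchanged. 77 steps counted for the class: a median correction of +0.6 kcal/mol, four in five between +0.1 kcal/mol and +1.2 kcal/mol; this step's correction lies inside that range. An estimate for a further step of the class: its electronic barrier and 0.6 kcal/mol on top, give or take 0.6 kcal/mol; at least four counted steps in five bear that out. Tried on this step: 2.1 kcal/mol and 0.6 kcal/mol add up to 2.7 kcal/mol; the calculation gives 3.2 kcal/mol: 0.5 kcal/mol off, inside the margin.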